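Two bonds have to break in `O=[C:3]1[CH2:9][C@@:6](c2ccoc2)(C(F)(F)F)[O:1]1>>O=[C:3]=[CH2:9].FC(F)(F)[C:6](c1ccoc1)=[O:1]`, C9-C6 and O1-C3, and two others, C9-C3 and C6-O1, each rise to a double bond.

The step drawn here, read from left to right, is a [2+2] cycloreversion of a beta-lactone to a ketene and a carbonyl compound.

The reactant, `O=[C:3]1[CH2:9][C@@:6](c2ccoc2)(C(F)(F)F)[O:1]1`, is a four-membered ring of three carbons and one oxygen, with the atoms in the sequence C3, C9, C6 and O1, and the O1-C3 bond closing the ring. C3 is the carbonyl carbon of this cyclic ester: it bears a doubly bonded oxygen outside the ring, and its two ring bonds run to C9 and to O1. C9 is a methylene group, with two hydrogens, bonded to C3 and to C6. C6 bears no hydrogen. Its four substituents are O1, C9, a trifluoromethyl group and a furan ring, attached through the furan carbon one atom removed from the furan oxygen, and C6 is drawn as a stereocentre of defined configuration. O1 is singly bonded to both C3 and C6. The two bonds that break share no atom: they are opposite sides of the ring. The furan ring and the trifluoromethyl group stand outside the list of bonds that change. The products are two separate molecules. In the ketene, `[CH2:9]=[C:3]=O`, C3 bears a new double bond to C9 beside its carbonyl oxygen, and C9 keeps its two hydrogens. In the ketone, `[O:1]=[C:6](c1ccoc1)C(F)(F)F`, C6 bears a new double bond to O1 and is a stereocentre no longer.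

Gas phase, electronic energies, barriers from the reactant at its lowest located minimum; the geometries come from B3LYP-D3(BJ)/def2-SVP.

Between B3LYP/def2-SVP and B3LYP-D3(BJ)/def2-SVP this step's barrier moves by -0.8 kcal/mol: from 51.6 kcal/mol to 50.8 kcal/mol.

Eight of ten of the 161 steps of its class computed alike show a move between -1.1 kcal/mol and 0.0 kcal/mol, with a median of -0.6 kcal/mol: this step lies inside that span.

For a next step of this class computed alike: add the class's median to the barrier at B3LYP/def2-SVP and allow for 0.6 kcal/mol: so near the sum came to the barrier at B3LYP-D3(BJ)/def2-SVP in eight of ten or more of these steps.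

For this step the sum is 51.0 kcal/mol and the barrier at B3LYP-D3(BJ)/def2-SVP 50.8 kcal/mol: 0.2 kcal/mol apart, within the allowance. With the geometries unchanged, a better level, ωB97M-V/def2-TZVP, gives this step a barrier of 58.0 kcal/mol.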